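Two bonds are at stake in `C[C@H:4](c1c(F)c(F)c(F)c(F)c1F)/[CH:1]=[CH:2]\[CH:8]=[CH2:5]>>C/[C:4](c1c(F)c(F)c(F)c(F)c1F)=[CH:1]/[CH:2]=[CH:8]\[CH3:5]`: H4-C5 has to form and H4-C4 has to break. Before accepting any number, a sceptic wants the drawing read with care. C4 carries a methyl group, a pentafluorophenyl ring and H4, and C5 is the methylene end of the diene chain C1, C2, C8, C5. The drawn product also asks for changes along that chain: C4-C1 rises to a double bond, C2-C8 rises to a double bond, C1-C2 drops to a single bond and C8-C5 drops to a single bond. As drawn, from left to right, this step is a [1,5]-sigmatropic hydrogen shift.

What has to be known next is where the structures come from. The saddle point and the minima on both sides were optimised at B3LYP-D3(BJ)/def2-SVP, and every other level in this account is a single point on those geometries. Two questions stay open. How high is the saddle point above the reactant, and how far does that figure differ from level to level? What separates the product from the reactant at those same levels? The setting, unless another is named: electronic energy, B3LYP-D3(BJ)/def2-SVP, the gas phase, with a barrier measured from the reactant at its lowest located minimum.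

Start with the level at which the structures were found: here the step faces a 36.0 kcal/mol barrier above the reactant at its lowest located minimum, in electronic energy at B3LYP-D3(BJ)/def2-SVP in the gas phase. Is that figure tied to the basis set? Keeping the same functional and changing the basis set, the calculation on those same geometries returns a 37.3 kcal/mol barrier above the reactant at its lowest located minimum, in electronic energy at B3LYP-D3(BJ)/def2-TZVP//B3LYP-D3(BJ)/def2-SVP in the gas phase. What comes out with a different functional? One answer is a 34.7 kcal/mol barrier above the reactant at its lowest located minimum, in electronic energy at PBE0-D3(BJ)/def2-TZVP//B3LYP-D3(BJ)/def2-SVP in the gas phase. A sceptic asks for a further one, and the step then shows a 39.3 kcal/mol barrier above the reactant at its lowest located minimum, in electronic energy at M06-2X/6-311+G(d,p)//B3LYP-D3(BJ)/def2-SVP in the gas phase. The last single point brings a 38.1 kcal/mol barrier above the reactant at its lowest located minimum, in electronic energy at ωB97X-D/def2-SVP//B3LYP-D3(BJ)/def2-SVP in the gas phase.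

Now the other end of the path. What does the step yield once the hydrogen has arrived on the methylene end? The reference value is a -5.0 kcal/mol reaction energy between the reactant and the product, each at its lowest located minimum, in electronic energy at B3LYP-D3(BJ)/def2-SVP in the gas phase. Beside it stands a -5.3 kcal/mol reaction energy between the reactant and the product, each at its lowest located minimum, in electronic energy at B3LYP-D3(BJ)/def2-TZVP//B3LYP-D3(BJ)/def2-SVP in the gas phase. Next comes a -5.9 kcal/mol reaction energy between the reactant and the product, each at its lowest located minimum, in electronic energy at PBE0-D3(BJ)/def2-TZVP//B3LYP-D3(BJ)/def2-SVP in the gas phase. The remaining two single points return a -4.0 kcal/mol reaction energy between the reactant and the product, each at its lowest located minimum, in electronic energy at M06-2X/6-311+G(d,p)//B3LYP-D3(BJ)/def2-SVP in the gas phase and a -4.5 kcal/mol reaction energy between the reactant and the product, each at its lowest located minimum, in electronic energy at ωB97X-D/def2-SVP//B3LYP-D3(BJ)/def2-SVP in the gas phase.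

One thing remains to be known: how far each barrier stands from the reference, and in which direction. Begin with the change of basis set. With B3LYP-D3(BJ)/def2-SVP as the reference, B3LYP-D3(BJ)/def2-TZVP//B3LYP-D3(BJ)/def2-SVP gives a barrier, counted from the reactant at its lowest located minimum, that is 1.3 kcal/mol higher, in electronic energy in the gas phase. The sceptic then asks the same of the second single point. With B3LYP-D3(BJ)/def2-SVP as the reference, PBE0-D3(BJ)/def2-TZVP//B3LYP-D3(BJ)/def2-SVP gives a barrier, counted from the reactant at its lowest located minimum, that is 1.3 kcal/mol lower, in electronic energy in the gas phase. The same question goes to the third. With B3LYP-D3(BJ)/def2-SVP as the reference, M06-2X/6-311+G(d,p)//B3LYP-D3(BJ)/def2-SVP gives a barrier, counted from the reactant at its lowest located minimum, that is 3.3 kcal/mol higher, in electronic energy in the gas phase. And the last of the single points? With B3LYP-D3(BJ)/def2-SVP as the reference, ωB97X-D/def2-SVP//B3LYP-D3(BJ)/def2-SVP gives a barrier, counted from the reactant at its lowest located minimum, that is 2.1 kcal/mol higher, in electronic energy in the gas phase.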